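`[RhH:4]<-1(<-[P](C2CCCCC2)(C2CCCCC2)C2CCCCC2)(<-[C-:1]#[O+])(<-[CH:5](=[CH2:3]1)[C@@H](O)[C@@H]1C(=C(CO1)/C=C/CCC)C(O)=O)<-[C-]#[O+]`

On both sides of this step we find the same oxygen ring, with its carboxylic acid, its pentenyl chain and the hydroxyl-bearing carbon that links it to C5, and nothing in that part of the molecule changes. We write the whole step on the board: `[RhH:4]<-1(<-[P](C2CCCCC2)(C2CCCCC2)C2CCCCC2)(<-[C-:1]#[O+])(<-[CH:5](=[CH2:3]1)[C@@H](O)[C@@H]1C(=C(CO1)/C=C/CCC)C(O)=O)<-[C-]#[O+]>>[Rh:4](<-[C-]#[O+])(<-[P](C1CCCCC1)(C1CCCCC1)C1CCCCC1)([C@@H:5]([CH3:3])[C@H]([C@H]1OCC(/C=C/CCC)=C1C(O)=O)O)<-[C-:1]#[O+]`

OrbMol v2 (a neural network potential) supplied the geometries and energies. In the starting complex Rh4 carries tricyclohexylphosphine and two carbon monoxide ligands. Besides these, the metal carries H4 and the alkene of C5 and C3, held side-on. Arrows mark ligand atoms that lend electrons to the metal, and arrows from neighbouring carbons stand for one side-on hold. As drawn, the step is an insertion of an alkene into a rhodium-hydrogen bond that gives the branched alkyl. In the drawing C3-H4 forms while Rh4-H4 and Rh4-C3 break. This is a single step of the cycle, from a complex taken as formed.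

The forecaster saw the kind of step, the drawing and a short note on the start, and no number. It took the start for a crowded hydride, with H4 probably axial and the alkene of C5 and C3 lying in the equatorial plane, out of line with the Rh4-H4 bond, and it reasoned that the alkene had to turn about its axis to bring C3 next to H4. That turn gave up some of the electron density fed back from the metal, for which the carbon monoxide ligands already competed, and the forecaster counted it as a real cost, with the transfer of H4 adding a little on top. It granted that hydrogen migrated easily, its spherical orbital bonding in several directions at once, but the branched path put rhodium on C5, the substituted carbon, beside the large tricyclohexylphosphine and a bulky carbon bearing the hydroxyl group and the ring, and that strain pushed the saddle point up a little. For the product, a square-planar secondary alkyl, it weighed the new carbon-hydrogen bond and rhodium-carbon sigma bond against the lost rhodium-hydrogen bond, the alkene pi bond and a coordination contact, and with crowding around C5 eroding the gain and a weak contact perhaps returning a little, it settled on a mildly exothermic step. It pictured the saddle point as somewhat early and tight, with H4 bridging the metal and C3, Rh4-H4 stretched only modestly and C3-H4 still long.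

Now we look at what the calculation puts on the board. At the start the alkene lies across the line from Rh4 to H4, so its turn is part of the climb. Following H4 across, Rh4-H4 goes from 1.55 Å at the outset to 1.62 Å at the top, and C3-H4 is 1.55 Å at the top and 1.09 Å at the finish. Rh4-C3 measures 2.23 Å at the top, and Rh4-C5 is 2.13 Å at the top. At the top C5-C3 is 1.44 Å; it is 1.39 Å at the outset and 1.53 Å at the finish. The angle C5-Rh4-H4 measures 73° at the top, and Rh4-C1 is 1.93 Å at the outset and 1.90 Å at the top. The forecast of 1.70 Å for C3-H4 at the saddle turned out 0.15 Å too long, and for Rh4-H4 in the transition state the forecast stood at 1.64 Å, 0.02 Å too long.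

With the geometry in hand, we come to the energies. OrbMol v2 approximates ωB97M-V/def2-TZVPD; a small network taught at this level on similar steps corrected the electronic energies. Zero-point energy is left out of the electronic energies, while a hydrogen moves in this step. The zero is the starting form, in gas-phase electronic energy. We climb to a saddle point 19.9 kcal/mol above the start. The path began from a single starting conformer. The second minimum sits 4.9 kcal/mol below the first, and the alkyl faces a return barrier of 24.8 kcal/mol. The guess for the barrier, 13.0 kcal/mol, turned out 6.9 kcal/mol too low. On end minus start the forecaster offered -3.0 kcal/mol, which is 1.9 kcal/mol too high. Forms with the ligands rearranged were not computed.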